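The bonds to be made and broken in this step carry their atom labels in the reaction as drawn: `C[C:2]#[N+:7][CH-:3]/[C:8](C)=[N:1]/c1cccc(Cl)c1>>C[c:2]1[n:7][cH:3][c:8](C)[n:1]1-c1cccc(Cl)c1`. The step drawn here, read from left to right, is a ring closure of a C-imidoyl nitrile ylide to an imidazole. The one bond that forms is C2-N1, and it joins the two ends of an open chain. No bond breaks outright, and three bonds of the chain change their order.

The reactant `C[C:2]#[N+:7][CH-:3]/[C:8](C)=[N:1]/c1cccc(Cl)c1` is a single open-chain molecule whose backbone runs through five atoms: C2, N7, C3, C8 and N1. C2 is the nitrile carbon; it carries a methyl group and is drawn with a triple bond to N7. N7 bears the formal positive charge and has no substituent beyond its two backbone neighbours. C3 bears the formal negative charge and one hydrogen atom. C8 is the imidoyl carbon; it carries the second methyl group and is drawn with a double bond to N1. N1 carries a phenyl ring with a chlorine atom at a meta position. The molecule is neutral overall, with its two formal charges on neighbouring atoms.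

With the imidazole written in localised bonds, the three changes of order can be read directly. C2-N7 drops to a double bond. C3-C8 rises to a double bond. C8-N1 drops to a single bond. No group migrates and no hydrogen atom moves between atoms.

What is new in the product `C[c:8]1[cH:3][n:7][c:2](C)[n:1]1-c1cccc(Cl)c1` is a five-membered ring of three carbon atoms and two nitrogen atoms, and the product carries no formal charge. N7 bears no substituent, N1 bears the chlorophenyl ring, C2 and C8 each bear a methyl group, and C3 bears its hydrogen atom.

B3LYP-D3(BJ)/def2-SVP for energies, geometries and harmonic frequencies alike, an ideal gas at 298.15 K and 1 atm; in this class one molecule passes through the saddle point, and barriers count from the reactant at its lowest located minimum. From electronic to Gibbs free energy a barrier adds three changes: zero-point energy, thermal enthalpy, and entropy times minus the temperature. This reaction's barrier: 1.3 kcal/mol in electronic energy, 2.4 kcal/mol in free energy; the correction is +1.1 kcal/mol. The entropy term alone comes to +1.8 kcal/mol: a single molecule keeps its translation and nearly all its rotation on the way to the saddle point. In the 43 reactions counted for this class the median correction is +0.7 kcal/mol, four in five from +0.2 kcal/mol to +1.1 kcal/mol; here it lies at the upper end of that range. A margin of 0.5 kcal/mol around the electronic barrier plus 0.7 kcal/mol took in at least four in five of these reactions: keep it for a further reaction. Here: 2.0 kcal/mol by the sum, 2.4 kcal/mol by the calculation: 0.4 kcal/mol apart, inside the margin.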